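A: In `CC(C)[C:9]1=[CH:5][CH2:2][S:1](=O)(=O)[C@H:8]1C>>CC(C)/[C:9]([CH:5]=[CH2:2])=[CH:8]\C.O=[S:1]=O` the bonds that must be broken are C2-S1 and C8-S1, both at sulfur. Bonds to be made come from bonds already there: C2-C5 rises to a double bond and C9-C8 rises to a double bond.

B: So no pair of atoms that starts unbonded ends up bonded?

A: None does. C5-C9 drops to a single bond.

B: What do those atoms look like in the reactant?

A: S1, C2, C5, C9 and C8 make a five-membered ring in `CC(C)[C:9]1=[CH:5][CH2:2][S:1](=O)(=O)[C@H:8]1C`. S1 carries two oxygens and stands between C2 and C8. C2 is a methylene, C5 carries one hydrogen, C9 bears the isopropyl group, and C8 bears the methyl group and one hydrogen.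

B: Where is the double bond of the ring?

A: At C5-C9, the one carbon-carbon double bond drawn.

B: What becomes of S1?

A: It keeps both oxygens and leaves as `O=S=O`. With both ring bonds at sulfur open, the ring is gone.

B: And the carbons?

A: C2, C5, C9 and C8 stay one chain and make the diene `[CH2:2]=[CH:5]/[C:9](=[CH:8]/C)C(C)C`. Its double bonds are C2-C5 and C9-C8, with C5-C9 between them. The isopropyl group stays on C9 and the methyl group on C8.

B: What of C8 as a stereocentre?

A: It is a stereocentre in the reactant and an alkene carbon in the diene.

B: One reactant, two products. How high is the barrier of this step?

A: Each number in a solvent rests on single points at the gas-phase geometries, in electronic energy at B3LYP-D3(BJ)/def2-SVP, and is set against the gas phase; the barrier is counted from the minimum at the reactant end of the path; up to 0.5 kcal/mol counts as about the same. The calculation arrives at a barrier of 18.5 kcal/mol in the gas phase.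

B: In acetonitrile the conductor-like model raises the barrier by 1.2 kcal/mol and SMD raises it by 1.2 kcal/mol. In toluene the conductor-like model raises the barrier by 0.8 kcal/mol and SMD raises it by 0.7 kcal/mol.

A: In the conductor-like model the barrier comes out about the same in acetonitrile and in toluene: 0.4 kcal/mol apart. Charges are IAO charges.

B: The labelled atoms as drawn are S1, C2, C5, C9 and C8: C2-S1 and C8-S1 break, C2-C5 and C9-C8 rise to double bonds, and C5-C9 drops to a single bond.

A: The labelled atoms bear 0.61 e less charge, whatever its sign, at the transition state than at the reactant end of the path. Take the 7,221 steps computed alike whose labelled atoms bear over 0.10 e less charge, signs aside, at the transition state: in every 100 of them acetonitrile in the conductor-like model lowers the barrier in 31, leaves it about the same in 37 and raises it in 32; this step is among the 32 with the higher barrier; in SMD acetonitrile raises this step's barrier. With the geometries unchanged, a better level, ωB97M-V/def2-TZVP, gives this step a gas-phase barrier of 32.6 kcal/mol.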